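The question is which bonds change in this step and how the calculation places it within its class. On the left stands `O=[C:2]=[C:1](Cl)Cl`, a ketene whose C1 carries two chlorine atoms and whose C2 is double-bonded to oxygen as well as to C1. Beside it stands `CC(=O)[C:7]#[C:3][Si](C)(C)C`, an alkyne with an acetyl group on C7 and a trimethylsilyl group on C3. On the right stands `CC(=O)[C:7]1=[C:3]([Si](C)(C)C)[C:2](=O)[C:1]1(Cl)Cl`, a cyclobutenone. As drawn, from left to right, this step is a [2+2] cycloaddition of a ketene with an alkyne to a cyclobutenone. Two bonds form. C1-C7 joins the dichlorinated carbon of the ketene to the alkyne carbon bearing the acetyl group. C2-C3 joins the oxygen-bearing carbon of the ketene to the alkyne carbon bearing the trimethylsilyl group. No bond breaks. C1-C2, drawn double in the ketene, drops to a single bond. C3-C7, drawn triple in the alkyne, is drawn double in the product. The product holds a four-membered ring of carbon atoms. On the product side, C2 is a carbonyl carbon bonded to C1 and C3, and C1 has four single bonds, two of them to chlorine. By reaction energy is meant the difference between the separate, relaxed molecules of the two sides; one set of geometries, optimised at B3LYP-D3(BJ)/def2-SVP, serves both levels; all energies are electronic energies in the gas phase. This step's reaction energy reads -46.1 kcal/mol at B3LYP/def2-SVP and -56.5 kcal/mol at B3LYP-D3(BJ)/def2-SVP, a shift of -10.4 kcal/mol. In this class, with 108 steps counted, the median shift is -6.2 kcal/mol, with eight of ten between -8.9 kcal/mol and -4.2 kcal/mol; among those counted, this step lies under that span. Given a further step of the class, the class's rule gives that step's reaction energy at B3LYP-D3(BJ)/def2-SVP as the one at B3LYP/def2-SVP less 6.2 kcal/mol, allowing 2.7 kcal/mol, as far as that span reaches from the median; such a margin covers the move from one level to the other and says nothing of the error left at the second. This step by the rule: -46.1 kcal/mol less 6.2 kcal/mol comes to -52.3 kcal/mol; at B3LYP-D3(BJ)/def2-SVP the calculation gives -56.5 kcal/mol, 4.2 kcal/mol away, outside the margin; taken over unchanged, the value at B3LYP/def2-SVP would lie 10.4 kcal/mol from the one at B3LYP-D3(BJ)/def2-SVP.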